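`[CH2:8]=[S+:2][O-:1].C[C:7]#[C:4]c1ccccn1`

Start with the bonds that have to be made, C8-C4 and O1-C7, and read them off the reaction: `[CH2:8]=[S+:2][O-:1].C[C:7]#[C:4]c1ccccn1>>C[C:7]1=[C:4](c2ccccn2)[CH2:8][S:2][O:1]1`. As drawn, from left to right, this step is a 1,3-dipolar cycloaddition of a sulfine (a thiocarbonyl oxide) to an alkyne. What is the sulfine `[CH2:8]=[S+:2][O-:1]`? It is a chain of three atoms: the methylene carbon C8 is double-bonded to S2, which carries the positive charge, and S2 is bonded to O1, which carries the negative charge. What do you find in the alkyne `C[C:7]#[C:4]c1ccccn1`? C7 and C4 share the triple bond; C7 carries a methyl group, and C4 carries a pyridine ring through the ring carbon next to the nitrogen. Which end meets which? You see C8 meet the pyridine-bearing C4, and O1 meet the methyl-bearing C7. Is any bond broken outright? None is: C8-S2 drops to a single bond, and C4-C7 drops to a double bond. The formal charges on S2 and O1 are gone in the drawn product. That product, `C[C:7]1=[C:4](c2ccccn2)[CH2:8][S:2][O:1]1`, is a ring of five atoms: O1, C7, C4, C8 and S2, in that order. Every structure stays as optimised in the gas phase; a solvent model changes the energy alone; every barrier here is an electronic energy at B3LYP-D3(BJ)/def2-SVP; the zero of every barrier is the separated molecules. In the gas phase this step's barrier is 9.3 kcal/mol; in a conductor-like polarizable continuum model of acetonitrile it is 14.0 kcal/mol, a shift of +4.7 kcal/mol with the change of medium. In the class as counted, 695 steps, a median shift of +3.1 kcal/mol is found, and a span of +1.5 kcal/mol to +4.2 kcal/mol for eight of ten; this step, itself counted, lies above that span. Should a further step of the class come up, add 3.1 kcal/mol to the value in the gas phase, and the result estimates that step's barrier in the conductor-like model of acetonitrile, the margin being 1.6 kcal/mol (so far does the span reach from its median); such a margin leaves the continuum model's own error aside; the margin of this class is larger than half of its median shift (1.6 kcal/mol against 3.1 kcal/mol): in eight of ten counted steps the barrier shifts the same way, by +1.5 kcal/mol at one end and +4.2 kcal/mol at the other. Worked through for this step, 9.3 kcal/mol plus 3.1 kcal/mol equals 12.4 kcal/mol; in the conductor-like model of acetonitrile the calculation finds 14.0 kcal/mol; the gap, 1.6 kcal/mol, lies inside the margin; the barrier in the gas phase, left as it is, lies 4.7 kcal/mol from the value computed in the conductor-like model of acetonitrile; the margin goes by the span's longer side, so a step past the end that lies nearer the median may still be inside it. Oxidised sulfur needs a larger basis than def2-SVP. This step's gas-phase barrier is better taken from ωB97M-V/def2-TZVP, which on the same geometries gives 19.7 kcal/mol.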